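`O=[N:5][NH:1][CH2:3][CH3:2]`

Notes on this one, reading the groups off the drawing. N1 carries a nitroso group through N5, an ethyl group through C3, and one hydrogen. Next to N1, C3 is the methylene of that ethyl group, with two hydrogens, and C2 is its methyl end, with three. N5 bears an oxygen by a double bond and has N1 as its other neighbour. The molecule is a nitrosamine, an open chain with no formal charges anywhere. The step as drawn: `O=[N:5][NH:1][CH2:3][CH3:2]>>[NH:1]=[CH2:3].O=[N:5][CH3:2]`.

A class means here the same pattern of bonds that form, break or change their order, between the same elements; its members are steps of two public data sets, computed anew.

Walk the chain: C2, C3, N1 and N5 are bonded in that order, with the oxygen hanging on N5 at the end. Two bonds break: C3-C2, the carbon-carbon bond of the ethyl group, and N1-N5, the bond that holds the nitroso group on the amine nitrogen. One bond forms: C2-N5, between the two ends of the chain. C3-N1 rises to a double bond. All four changes belong to the same step, and at the saddle point the reacting atoms form a ring of four atoms. The oxygen stays on N5, and each of the six hydrogens stays on the atom that carries it in the reactant. One molecule gives two: methanimine, with C3 bearing two hydrogens and N1 bearing one across the new double bond, and nitrosomethane, where N5 now bears the methyl group C2 in place of N1.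

Both barriers are electronic energies in the gas phase, counted from the minimum at the reactant end of the path, on geometries from B3LYP-D3(BJ)/def2-SVP. From B3LYP/def2-SVP to B3LYP-D3(BJ)/def2-SVP this step's barrier goes from 86.8 kcal/mol to 85.4 kcal/mol: by -1.4 kcal/mol. The class's own record, 48 steps computed alike: a median move of -0.7 kcal/mol, eight of ten from -1.4 kcal/mol to 0.0 kcal/mol: this step lies at the lower edge of that span. For a next step of this class computed alike: add the class's median to the barrier at B3LYP/def2-SVP and allow for 0.7 kcal/mol: in eight of ten or more of these steps the sum lay that near the barrier at B3LYP-D3(BJ)/def2-SVP. For this step too the sum came within the allowance: 86.1 kcal/mol, 0.7 kcal/mol from its barrier at B3LYP-D3(BJ)/def2-SVP; taken as it is, the barrier at B3LYP/def2-SVP misses that at B3LYP-D3(BJ)/def2-SVP by 1.4 kcal/mol; this step is itself among the 48 steps counted.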